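Note to self on this step, drawn as `O(c1ccc(S(C2(C(=O)NO)CCN(CC2)C[C:3]#[CH:5])(=O)=O)cc1)c1ccc(OC)cc1.O(c1ccc([N:8]=[N+:9]=[N-:7])cc1)C>>c1cc(ccc1Oc1ccc(cc1)S(C1(C(NO)=O)CCN(CC1)C[c:3]1[n:7][n:9][n:8](-c2ccc(cc2)OC)[cH:5]1)(=O)=O)OC`. C5 is the terminal alkyne carbon and carries one hydrogen. C3 is the internal alkyne carbon, and a methylene group ties it to the ring nitrogen of the substrate. The sulfonyl and hydroxamic acid groups share the ring carbon opposite that nitrogen. In the azide, N8 carries the methoxyphenyl ring, N9 bears the formal plus charge and N7 the formal minus charge. Two bonds form, C5-N8 and C3-N7. The product holds a new five-membered ring.

This is a cycloaddition of an azide to a terminal alkyne that gives the 1,4-triazole.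

The forecaster was given the drawings, the changing bonds, the method and what was asked, and no number. The forecaster reasoned that the alkyne would be essentially unactivated because the methylene group would leave only a weak inductive pull. It reasoned that the methoxy group would give little polar help because the alkyne would be no strong acceptor. The forecaster expected the barrier to pay mainly for bending the azide and the alkyne. It judged that the barrier should resemble that of simple azide and alkyne pairs. The forecaster reasoned that C5-N8 should be the shorter of the forming bonds because C5 carries just a hydrogen, and that C3-N7 at the substituted carbon should be the longer. The source of both geometries and energies is a neural network potential, OrbMol v2. The potential mimics ωB97M-V with def2-TZVPD. Energies and geometries both carry a correction from a small network trained on similar steps at the potential's target DFT level.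

Next, the transition state. The optimised structure has 2.13 Å for C5-N8 and 2.16 Å for C3-N7 at the saddle. The guess of 2.06 Å for C5-N8 ended up 0.07 Å too short. For the bond at the internal carbon, the forecast of 2.24 Å for C3-N7 lay 0.08 Å too long.

How far have the bonds changed in that structure? The charges and the Wiberg bond orders are those of GFN2-xTB. The two new contacts show a C5-N8 bond order of 0.25 at the saddle point and a C3-N7 bond order of 0.26. Within the partners there are a C5-C3 bond order of 2.58 and an N9-N7 bond order of 2.07. For scale, the two new bonds come to C5-N8 measuring 1.35 Å at the product end and C3-N7 measuring 1.36 Å at the product end of the path.

Now the height of the step. Values are gas-phase electronic energy, measured from the complex of the two partners. The climb comes out as a 27.6 kcal/mol barrier. The blind guess of 23.0 kcal/mol for the barrier turned out 4.6 kcal/mol too low. The balance of the whole step is an energy of reaction of -66.1 kcal/mol from the first minimum to the last. A single conformer and arrangement of the partners was followed, and a lower one is not ruled out.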